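`C/[C:4](N)=[N:6]/N[C:8](=O)[OH:5]`

C8-N6, C4-O5 and C8-O5 are the bonds to be made and broken in this reaction: `C/[C:4](N)=[N:6]/N[C:8](=O)[OH:5]>>C[C@:4](N)([N:6]1N[C:8]1=O)[OH:5]`. The steps classed with this one are steps that start from one molecule, taken from a public data set and computed anew; they share one pattern of bonds with it: a carbon-nitrogen bond forms, a carbon-oxygen bond forms, a carbon-oxygen bond breaks and a carbon-nitrogen double bond becomes a single bond. The sorting looks at the changing bonds and at which of them share an atom, at nothing beyond in the molecule; the members hold up to 9 non-hydrogen atoms.

The reactant is a single open-chain molecule with no ring. C4 carries a methyl group and an amino group and is double-bonded to N6. N6 is joined to a neighbouring unlabelled nitrogen, which has one hydrogen and is also joined to C8. C8 is the carbon of a carbamic acid group: it bears a doubly bonded oxygen and the hydroxyl oxygen O5. C8 and N6 are both joined to the unlabelled nitrogen, so the new bond C8-N6 closes a ring. C8-O5 breaks, C4-O5 forms, and C4-N6 drops to a single bond. At the saddle point C4, N6, C8 and O5 form a ring of four atoms. The product holds a three-membered ring of N6, the unlabelled nitrogen and C8, and C8 is now a ring carbonyl carbon. C4 stands outside that ring and now bears the hydroxyl group on O5 beside its methyl group, its amino group and N6, which makes it a stereocentre as drawn.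

In this class one molecule passes through the saddle point; level, geometries and harmonic frequencies: B3LYP-D3(BJ)/def2-SVP, gas phase; both barriers count from the minimum at the reactant end of the path. To the electronic barrier is added the change in zero-point energy, the energy that a molecule's vibrations keep even at absolute zero. This step's barrier: 84.8 kcal/mol in electronic energy, 82.4 kcal/mol with zero-point energy; the correction is -2.4 kcal/mol. The class is counted over 64 steps: their median correction is -2.2 kcal/mol, and four in five of them fall between -3.2 kcal/mol and -1.3 kcal/mol; the step told here lies inside that range. With only the electronic barrier of a further step in hand: take off 2.2 kcal/mol, keep 1.0 kcal/mol as margin; at least four of five counted steps lay inside. On this step the rule predicts 82.6 kcal/mol, the calculation finds 82.4 kcal/mol, 0.2 kcal/mol away, inside the margin.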